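Start with the groups in `CC(C)(C)OC(=O)[CH:3]=[N+:7]=[N-:6].CS[CH:9]=[CH2:4]>>CS[C@H:9]1[C@@H:3](C(=O)OC(C)(C)C)[N:7]=[N:6][CH2:4]1`. C3 carries one hydrogen and the tert-butyl ester group, attached through the carbonyl carbon of the ester, and it is double-bonded to N7. N7 bears a formal plus charge and is double-bonded to the end nitrogen N6, which bears a formal minus charge. That gives a row of three atoms, C3, N7 and N6, with the ester group right on the carbon end and nothing but the bonds to N7 on the nitrogen end. The other molecule has one carbon-carbon double bond, C9-C4. C9 bears one hydrogen and a sulfur atom, and the sulfur carries a methyl group. C4 is a plain methylene end with two hydrogens.

Which end meets which? Two pairings are possible, and the reaction as drawn takes one of them. The new bonds are C3-C9 and N6-C4, so the carbon bearing the ester meets the carbon bearing the sulfur, and the end nitrogen meets the methylene end. Now count the atoms of the product: C9, C3, N7, N6 and C4 make a five-membered ring. The ester group and the methylthio group end up on neighbouring ring carbons, and C4 stands between C9 and N6. Both ring carbons C3 and C9 are stereocentres as drawn. Nothing leaves: both nitrogens stay, joined by a double bond, and the formal charges are gone. No hydrogen moves, and the bonds inside the ester group and at the sulfur stay as they are.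

At the saddle point the reacting atoms form a ring of five atoms, and the calculation has the ester carbonyl group as s-trans to the C3-N7 double bond. How high is the pass to that ring?

No structure was relaxed in a solvent: each number there rests on single points at the gas-phase geometries and is set against the gas phase; energies are electronic, at B3LYP-D3(BJ)/def2-SVP, the barrier counted from the complex of the two partners; 0.5 kcal/mol or less counts as about the same. For these two molecules joining up, the calculation finds a barrier of 22.3 kcal/mol in the gas phase. The conductor-like model raises the barrier by 0.3 kcal/mol in acetonitrile and raises it by 0.2 kcal/mol in toluene: both count as about the same as in the gas phase. SMD lowers the barrier by 0.2 kcal/mol in acetonitrile and lowers it by 0.1 kcal/mol in toluene: both count as about the same as in the gas phase. The conductor-like model and SMD lie within 0.5 kcal/mol of each other in the barrier, for each solvent. Charges are IAO charges. The labelled atoms are the row C3, N7 and N6 of the diazo ester and the two double-bonded carbons C9 and C4 of the sulfide; C3-C9 and N6-C4 form, C3-N7 and C9-C4 each drop to a single bond, and N7-N6 is drawn as a double bond on both sides of the arrow. Signs aside, the labelled atoms bear 0.27 e less charge at the transition state than at the reactant end of the path. Take 100 steps computed alike whose labelled atoms bear over 0.10 e less charge, signs aside, at the transition state: acetonitrile in the conductor-like model lowers the barrier in 31 of them, leaves it about the same in 36 and raises it in 33; this step is among the 36 with about the same barrier; in SMD acetonitrile leaves this step's barrier about the same.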